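`C[B:7](C)[CH2:6]/[CH:1]=[CH:5]/c1ccc(C#N)cc1`

How far along its path does the saddle point of this step lie, how does that position go with the reaction energy, and where does the step stand among its like?

Two methyl groups sit on the boron atom B7, and its third bond runs to the methylene carbon C6. Next to C6 stands C1, which carries one hydrogen and is double-bonded to C5. C5 carries one hydrogen and a phenyl ring, and that ring bears a cyano group in the para position. The aryl group is therefore the one substituent on the carbon chain itself, and it stands at the chain end remote from boron, with the double bond drawn trans between C6 and the aryl group.

The reaction as drawn is `C[B:7](C)[CH2:6]/[CH:1]=[CH:5]/c1ccc(C#N)cc1>>C[B:7](C)[C@@H:5](c1ccc(C#N)cc1)[CH:1]=[CH2:6]`.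

The step drawn here, read from left to right, is a 1,3-borotropic shift of an allylboron compound.

Reading the two sides atom by atom, the boron atom changes its carbon partner within the chain C6, C1, C5. It starts on C6 and ends on C5, so one bond forms and one breaks. B7-C5 forms, and this is the new carbon-boron bond of the product. B7-C6 breaks, and C6 is left as a terminal methylene group. C6-C1 rises to a double bond, and C1-C5 drops to a single bond, so the chain that began as a boron-bearing methylene next to an aryl-substituted alkene ends as a vinyl group on C5.

The substituents stay where they were. Both methyl groups remain on B7, and the aryl group and its hydrogen remain on C5. In the product C5 therefore carries four different groups, namely hydrogen, the aryl group, B7 and C1, and it is drawn as a stereocentre of one configuration. The reactant has no such centre. Both sides hold the same atoms, so the two molecules are isomers.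

The bonds to watch along the path are the forming and the breaking one. How far have B7-C5 and B7-C6 come at the saddle point?

A bond's progress is the share made of its change in Wiberg bond order from end to end of the path; the energies, electronic, in the gas phase, at B3LYP-D3(BJ)/def2-SVP, count from the minimum at the reactant end of the path.

The barrier comes to 16.1 kcal/mol, the reaction energy to +5.8 kcal/mol.

The saddle point has B7-C5 at 1.78 Å (bond order 0.61) and B7-C6 at 1.95 Å (bond order 0.47).

There the two forming and breaking bonds have come 59% of their way on the mean; in its class, 52 steps computed alike, the median is 54% and eight of ten lie between 51% and 58%: this step lies at the upper edge of that span, within a point of its end.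

These steps split at their median reaction energy, +5.4 kcal/mol: the less uphill half has its saddle points at a median of 53%, the other half at 54%: within a point of each other: in this class the two halves do not part; this step is of the more uphill half.

Over 116 classes computed alike the classes' saddle points lie at a median of 27% in the most downhill third of the classes, by their median reaction energies (-107.7 kcal/mol to -31.9 kcal/mol), of 40% in the middle third and of 51% in the third at the uphill end (-6.0 kcal/mol to +37.8 kcal/mol); this step's class, at +5.4 kcal/mol, stands in the last third; for related steps textbooks know this direction, the more downhill the earlier the saddle point, as the Hammond postulate.

A next step of this step's class has 4 points to allow for around the class's median: eight of ten or more of its steps keep within that.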